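The reaction as drawn is `c1c(S(=O)(=O)N(C)CC[N:5]2CCCCCC2)ccc(c1)Br.[CH3:8][Br:9]>>C1CCC[N+:5](CC1)(CCN(C)S(=O)(=O)c1ccc(cc1)Br)[CH3:8].[Br-:9]`. The substrate contains a saturated seven-membered ring with a single nitrogen atom. That ring nitrogen, N5, has three carbon neighbours: two ring carbons and the carbon of a two-carbon chain. The chain links N5 to a sulfonamide nitrogen, which bears a methyl group and a sulfonyl group on a para-bromophenyl ring. No hydrogen sits on N5. In the bromomethane, C8 carries three hydrogens and Br9. As drawn, the step is a displacement of halide from an alkyl halide by a tertiary amine. One bond forms, N5-C8, and one breaks, C8-Br9. In the product N5 has four carbon neighbours and a formal positive charge, and Br9 is a bromide anion.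

The drawings leave several questions open. How long are these two bonds at the transition state? Which partner supplies electrons there? How high is the barrier?

Two lengths serve as references, computed as a C8-Br9 distance of 1.94 Å at the path's reactant end and an N5-C8 distance of 1.50 Å in the path's last minimum. Between those two pictures the calculation places N5-C8 at 2.01 Å and C8-Br9 at 2.41 Å in the transition structure. For the next question, GFN2-xTB supplied both the charges and the Wiberg bond orders. How far has each bond changed in that one structure? The answer comes as a bond order of 0.34 for N5-C8 at the transition state and a bond order of 0.61 for C8-Br9. These values belong to a single structure and carry no information on what happens between the pictures. Which partner, then, supplies electrons? The substrate has given up charge at the transition state, and the bromomethane has taken up charge at the transition state.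

The remaining question concerns energy. OrbMol v2 (a neural network potential) provided energies and coordinates. Barriers start from the two partners' complex, as gas-phase free energy (298 K and 1 atm, low modes treated after Grimme), if nothing else is said. For this step the calculation yields a barrier of 28.9 kcal/mol. The path started from one initial conformer. The potential mimics ωB97M-V in def2-TZVPD.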